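The bonds to be made in `c1ccc([N-:1][N+:8]#[CH:3])cc1.COC[C:9]#[N:2]>>COC[c:9]1[n:1](-c2ccccc2)[n:8][cH:3][n:2]1` are C3-N2 and N1-C9. As drawn, from left to right, this step is a 1,3-dipolar cycloaddition of a nitrile imine to a nitrile. The nitrile imine is an open chain of three heavy atoms, C3, N8 and N1, with a phenyl group on N1. C3 is its terminal carbon: it carries one hydrogen and is joined to N8 by a triple bond. N8 bears the formal positive charge and is singly bonded to N1, which bears the formal negative charge. The other reactant is methoxyacetonitrile, whose cyano group consists of C9 and N2, joined by a triple bond; C9 carries a methoxymethyl group. The product is a neutral triazole, a five-membered ring of N1, N8, C3, N2 and C9. The new bond C3-N2 links the terminal carbon of the nitrile imine to the cyano nitrogen, and the new bond N1-C9 links the phenyl-bearing nitrogen to the cyano carbon. Each of C3-N8 and N2-C9 is drawn as a triple bond on the reactant side and as a ring bond on the product side. The phenyl and methoxymethyl groups stand on neighbouring ring atoms, N1 and C9. All energies are electronic energies in the gas phase; by reaction energy is meant the difference between the separate, relaxed molecules of the two sides; both levels are run on one set of geometries, from B3LYP-D3(BJ)/def2-SVP. At B3LYP/def2-SVP this step's reaction energy is -76.1 kcal/mol; at B3LYP-D3(BJ)/def2-SVP it is -83.0 kcal/mol: a shift of -6.9 kcal/mol. Over 63 counted steps of this class, shifts run from -7.2 kcal/mol to -4.5 kcal/mol in eight cases of ten, with a median of -6.2 kcal/mol; this step is among those counted and lies inside that span. Given a further step of the class, take 6.2 kcal/mol off its reaction energy at B3LYP/def2-SVP to estimate the one at B3LYP-D3(BJ)/def2-SVP, give or take 1.7 kcal/mol, that span's farthest reach from its median; such a margin covers the move from one level to the other and says nothing of the error left at the second. This step by the rule: -76.1 kcal/mol less 6.2 kcal/mol comes to -82.3 kcal/mol; the calculation at B3LYP-D3(BJ)/def2-SVP has -83.0 kcal/mol; 0.7 kcal/mol apart, inside the margin.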